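The forecaster's first thought went to the drawing, `CO[C:4](=O)[C@@:3]1(C)[CH:7]=[CH:5][CH:8]=[C:9]1OC>>CO[C:4](=O)[C@@:9]1(OC)[C:3](C)=[CH:7][CH:5]=[CH:8]1`, and to the ester carbon C4 on the quaternary ring carbon C3. As drawn, from left to right, this step is a [1,5]-sigmatropic shift of an acyl group around a cyclopentadiene ring.

What can be read from the structures alone, before any calculation? The ring has five carbons. Going round it, one meets C3, C7, C5, C8 and C9. C3 carries a methyl group and the ester group, and C9 carries a methoxy group. On the left the ring double bonds are C5-C7 and C9-C8; on the right they are C3-C7 and C8-C5. So C4-C3 breaks and C4-C9 forms. C3-C7 rises to a double bond, as does C8-C5, while C9-C8 and C5-C7 each drop to a single bond. C3 and C9 are neighbours in the ring, so the ester carbon moves between adjacent atoms.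

What would the transition state look like? The forecaster pictured C4 bridging C3 and C9, partly bonded to both. The forecaster reasoned that the carbonyl carbon could accept electron density from the diene as it bridged them, and that an ester carbon would move with some ease. The forecaster expected both partial bonds to be long, with C4-C3 the longer of the two. The forecaster reasoned that the methoxy group on C9 would lose its conjugation with the diene once C9 became saturated, and that the methyl group on C3 would gain only weak conjugation in return. The forecaster judged that this shift should be close to symmetric, so it concluded that the transition state would be central. The forecaster reasoned that the barrier would come from a balance between the ease of moving an ester carbon and the lost conjugation.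

Three matters now have to be settled: the two lengths, the position of the transition state and the height of the barrier. How long is the bond that has to break, once the path reaches its saddle point? The calculation has C4-C3 at 1.53 Å at the reactant end of the path, and then C4-C3 at 1.96 Å at the transition state. The forecast of 2.20 Å for C4-C3 came out 0.24 Å too long.

What of the bond that has to form? The optimised structures show C4-C9 at 1.55 Å at the product end of the path and C4-C9 at 1.92 Å at the transition state. The forecast of 2.12 Å for C4-C9 came out 0.20 Å too long. C4-C3 at the transition state, 1.96 Å, is longer than C4-C9, 1.92 Å.

A length alone leaves open how much bonding is there. The bond orders have to answer that. The charges are IAO charges and the bond orders are of Wiberg's kind, in the IAO basis, at B3LYP-D3(BJ)/def2-SVP. The two partial bonds show a bond order of 0.41 for C4-C9 at the transition state and a bond order of 0.39 for C4-C3. In the ring the calculation has a bond order of 1.35 for C3-C7 and a bond order of 1.45 for C8-C5. Beside them stand a bond order of 1.27 for C9-C8 and a bond order of 1.42 for C5-C7.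

How much of the journey do those orders stand for? C4-C9 has made 46% of its change in bond order, and C4-C3 has made 59% of its change in bond order. On average the two forming and breaking bonds stand at 52% of their change in bond order, and the optimised structure has a synchronicity of 0.88 at the transition state. Along the path the bonds change in one stage. The blind forecast that the transition state would be central holds: this is a central transition state.

Does charge move on the three carbons that trade the bond? The ester carbon carries 0.52 e on C4 at the reactant end of the path and 0.48 e on C4 at the transition state. The ring carbon that lets go has -0.02 e on C3 at the reactant end of the path and 0.01 e on C3 at the transition state. The ring carbon that receives it has 0.21 e on C9 at the reactant end of the path and 0.20 e on C9 at the transition state.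

What remains is the cost. Here the level is ωB97X-D/def2-TZVP//B3LYP-D3(BJ)/def2-SVP in the gas phase, energies are told in electronic energy and a barrier is measured from the minimum at the reactant end of the path, save where something else is named. The exchange of ring positions carries a reaction energy of 9.2 kcal/mol in electronic energy between the minima at the two ends of the path at ωB97X-D/def2-TZVP//B3LYP-D3(BJ)/def2-SVP in the gas phase. Then comes the climb itself: a barrier that comes to 36.4 kcal/mol in electronic energy above the minimum at the reactant end of the path at ωB97X-D/def2-TZVP//B3LYP-D3(BJ)/def2-SVP in the gas phase. The blind forecast of 26.0 kcal/mol for the barrier in electronic energy above the minimum at the reactant end of the path at ωB97X-D/def2-TZVP//B3LYP-D3(BJ)/def2-SVP in the gas phase came out 10.4 kcal/mol too low.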